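Let me look at what is drawn: `CCC[C:3]#[N+:7][S-:5].C[C:2]#[C:9]C(F)F>>CCC[c:3]1[n:7][s:5][c:9](C(F)F)[c:2]1C`. As drawn, from left to right, this step is a 1,3-dipolar cycloaddition of a nitrile sulfide to an alkyne. Partner A is `CCC[C:3]#[N+:7][S-:5]`, which bears C3, S5 and N7, and partner B is `C[C:2]#[C:9]C(F)F`, which bears C2 and C9.

I read the drawing before anything else. N7 links C3 and S5. C2 carries the methyl group and C9 carries the difluoromethyl group. The product is a five-membered ring. C3-C2 forms and S5-C9 forms, and I fix my attention on those two bonds.

The forecaster's first thought: C3 and S5 should act as the two ends of the dipole. The forecaster reasoned that the new carbon-carbon bond would join two small atoms and should be the more advanced one. The sulfur-carbon bond was thought to be intrinsically longer and softer, so it should stay considerably longer at the saddle point. The forecaster argued that the pairing of C3 with C2 would be less than electronically ideal, which should make the barrier a little higher than for the opposite orientation. The forecaster judged that the uneven pace of the two new bonds would make the transition state look central overall.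

That is the forecast. Now the computed structures, one question at a time.

What does the saddle point look like? The calculation locates it with a single imaginary frequency of 319i cm-1. The path has a single stage. I start on the carbon side. The optimised structure has C3-C2 at 2.36 Å at the transition state. The forecast of 2.25 Å for C3-C2 is 0.11 Å shorter than the calculated value and counts as a hit. Then the sulfur side. The same structure has S5-C9 at 2.70 Å. The forecast of 2.60 Å for S5-C9 is 0.10 Å shorter than the calculated value and counts as a hit. I want the end points of both bonds for scale. The path closes with C3-C2 at 1.44 Å at the product end of the path and S5-C9 at 1.73 Å. How is the motion shared out in the imaginary mode? C3-C2 makes up 76% of the stretching of the two forming bonds in the imaginary mode, and S5-C9 makes up 24% of the stretching of the two forming bonds in the imaginary mode.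

Now the orbitals. I set the two partners side by side. The calculation places the HOMO of partner A at -5.7 eV at B3LYP-D3(BJ)/def2-SVP and the HOMO of partner B at -7.8 eV at B3LYP-D3(BJ)/def2-SVP. The gap from the HOMO of partner A to the LUMO of partner B at B3LYP-D3(BJ)/def2-SVP, 5.9 eV, is smaller than the gap from the HOMO of partner B to the LUMO of partner A at B3LYP-D3(BJ)/def2-SVP, 7.6 eV.

Energies next. Unless something else is named, an energy here is an electronic energy at ωB97M-V/def2-TZVP on geometries from B3LYP-D3(BJ)/def2-SVP in the gas phase, and a barrier is counted from the complex of the two partners. The whole step comes with a reaction energy in electronic energy between the minima at the two ends of the path at ωB97M-V/def2-TZVP//B3LYP-D3(BJ)/def2-SVP in the gas phase that comes to -76.3 kcal/mol. How high is the climb? Keeping the structures of the saddle point and of the minima on both sides as B3LYP-D3(BJ)/def2-SVP gave them, the barrier in electronic energy above the complex of the two partners in the gas phase is 17.7 kcal/mol at B3LYP-D3(BJ)/def2-SVP, 18.0 kcal/mol at B3LYP-D3(BJ)/6-31G(d), 20.0 kcal/mol at M06-2X/6-31G(d), 20.9 kcal/mol at ωB97X-D/6-311+G(d,p) and 19.2 kcal/mol at ωB97M-V/def2-TZVP. The blind forecast of 20.0 kcal/mol for the barrier in electronic energy above the complex of the two partners at ωB97M-V/def2-TZVP//B3LYP-D3(BJ)/def2-SVP in the gas phase lies 0.8 kcal/mol over the calculated value and counts as a hit.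

One question remains: how far along is the saddle point? Bond orders are Wiberg bond orders in the IAO basis and charges are IAO charges, at B3LYP-D3(BJ)/def2-SVP. At the saddle point I read a bond order of 0.21 for C3-C2 at the transition state and a bond order of 0.21 for S5-C9. The multiple bonds of the two partners carry a bond order of 2.22 for C3-N7 and a bond order of 2.55 for C2-C9. I follow S5 along the path as well, with S5 with a charge of -0.15 e at the reactant end of the path, then S5 with a charge of 0.03 e at the transition state. C3-C2 stands at 17% of its change in bond order, and S5-C9 stands at 18% of its change in bond order. S5-C9 and C3-C2 are about equally far along at the transition state, with a synchronicity of 0.98 at the transition state. The blind forecast that the transition state would be central does not hold: the saddle point is early.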